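`C1OC[C@@H:8]2[C@H]1[NH:3]2`

Two bonds carry this reaction: N3-H8 forms and C8-H8 breaks. The whole event is the move of one hydrogen atom between two neighbours.

What do the drawn structures show? The reactant is `C1OC[C@@H:8]2[C@H]1[NH:3]2`, a three-membered ring of two carbon atoms and the nitrogen N3, joined along its carbon-carbon edge to a five-membered ring that holds one oxygen atom. C8 is one of the two carbon atoms that both rings share. It bears H8, and it is bonded directly to N3. N3 bears one hydrogen atom of its own.

What does the product look like? It is `C1OC[C-:8]2[C@H]1[NH2+:3]2`. The ring skeleton is drawn unchanged. N3 now has two hydrogen atoms and a formal positive charge, and C8 has none and a formal negative charge. The molecule as a whole stays neutral.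

Which atoms take part in the transfer? H8 leaves C8 and arrives at N3, and these two atoms are already bonded to each other. The reacting atoms C8, H8 and N3 thus make a ring of three atoms at the transition state.

That leaves several things open. Where on the path does the transition state lie? Do the two bonds change in one stage or in several? How high is the barrier? And where do the atoms stand, and at what energy, near the product end?

Two conventions are needed to follow the path. For the energies, barriers are counted from the minimum at the reactant end of the path; unless something else is named they are given in electronic energy, in the gas phase, at B3LYP-D3(BJ)/def2-SVP. For the bonds, the bond orders are of Wiberg's kind, in the IAO basis and the charges are IAO charges.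

How many stages does the change have? The calculation finds that along the path the bonds change in one stage.

Where does each of the two bonds pass the midpoint of its own change? According to the calculation, C8-H8 reaches half of its change at 43% of the stretch of the path in which the bonds change, and N3-H8 reaches half of its change at 45% of that stretch.

Where is the top of the path? The calculation finds that the transition state comes at 46% of that stretch, and judged by how far the bond changes have come, the transition state is central.

What is there to look at in the molecule at that place? H8 stands between its old partner C8 and its new partner N3, and its distance and bond order to each tell how it is held. The calculation gives that at 46% of the stretch of the path in which the bonds change the electronic energy at B3LYP-D3(BJ)/def2-SVP in the gas phase is 63.7 kcal/mol above the minimum at the reactant end of the path, with N3-H8 at 1.21 Å (bond order 0.47), C8-H8 at 1.34 Å (0.43).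

How high, then, is the barrier? For the path itself the calculation gives a barrier of 63.7 kcal/mol in electronic energy above the minimum at the reactant end of the path at B3LYP-D3(BJ)/def2-SVP in the gas phase. On the same geometries the second method gives a barrier of 62.5 kcal/mol in electronic energy above the minimum at the reactant end of the path at ωB97M-V/def2-TZVP//B3LYP-D3(BJ)/def2-SVP in the gas phase.

What remains to look at beyond the top? The things to watch are the distance of H8 from C8, its bond order to N3, and the energy of the charge-separated structure near the product end. There the calculation gives that at 94% of the stretch of the path in which the bonds change the electronic energy at B3LYP-D3(BJ)/def2-SVP in the gas phase is 56.2 kcal/mol above the minimum at the reactant end of the path, with N3-H8 at 1.04 Å (bond order 0.83), C8-H8 at 1.86 Å (0.06).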